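Two bonds have to be made in `O=c1o[cH:5][cH:2][cH:6][cH:3]1.CS(=O)(=O)[C:9](C)=[CH2:4]>>CS(=O)(=O)[C@@:9]1(C)[C@@H:5]2OC(=O)[C@@H:3]([CH:6]=[CH:2]2)[CH2:4]1`: C3-C4 and C5-C9. No bond is drawn as broken. In `O=c1[cH:3][cH:6][cH:2][cH:5]o1`, C3 is the ring carbon bonded to the carbonyl carbon and C5 is the ring carbon bonded to the ring oxygen, and the ring ester group stays in place in the product. In `[CH2:4]=[C:9](C)S(C)(=O)=O`, C4 is the methylene end of the double bond, and C9 carries the methyl group and the methylsulfonyl group. C3 thus meets the methylene end and C5 meets the substituted end. Along the way C4-C9 drops to a single bond, C3-C6 and C2-C5 each drop to a single bond, and C6-C2 rises to a double bond. As drawn, from left to right, this step is a Diels-Alder reaction of a 2-pyrone with an alkene.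

The saddle point linking these two sides and the minima on both sides were optimised at B3LYP-D3(BJ)/def2-SVP, and every other level named below is a single point on those geometries. What height does each level give this one saddle point? What reaction energy does each give for the two sides? And how far from the barrier of the geometry's own level does each single point stand? What follows is electronic energy at B3LYP-D3(BJ)/def2-SVP in the gas phase wherever nothing else is named, with each barrier counted from the separated molecules. With the saddle point and the minima on both sides kept as optimised at B3LYP-D3(BJ)/def2-SVP, the barrier in electronic energy above the separated molecules in the gas phase comes to 9.0 kcal/mol at B3LYP-D3(BJ)/def2-SVP, 24.3 kcal/mol at B3LYP/6-31G(d), 11.0 kcal/mol at M06-2X/6-31G(d), 6.3 kcal/mol at PBE0-D3(BJ)/def2-SVP, 16.7 kcal/mol at ωB97X-D/6-311+G(d,p) and 13.2 kcal/mol at ωB97X-D/def2-SVP.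

Turning from the saddle point to the two ends of the step, the calculation gives a -27.9 kcal/mol reaction energy between the separate, relaxed molecules of the two sides, in electronic energy at B3LYP-D3(BJ)/def2-SVP in the gas phase. Of the single points, the next two in the same order give a -14.1 kcal/mol reaction energy between the separate, relaxed molecules of the two sides, in electronic energy at B3LYP/6-31G(d)//B3LYP-D3(BJ)/def2-SVP in the gas phase and a -32.9 kcal/mol reaction energy between the separate, relaxed molecules of the two sides, in electronic energy at M06-2X/6-31G(d)//B3LYP-D3(BJ)/def2-SVP in the gas phase. The one after them gives a -37.5 kcal/mol reaction energy between the separate, relaxed molecules of the two sides, in electronic energy at PBE0-D3(BJ)/def2-SVP//B3LYP-D3(BJ)/def2-SVP in the gas phase. The remaining two give a -29.4 kcal/mol reaction energy between the separate, relaxed molecules of the two sides, in electronic energy at ωB97X-D/6-311+G(d,p)//B3LYP-D3(BJ)/def2-SVP in the gas phase and a -34.2 kcal/mol reaction energy between the separate, relaxed molecules of the two sides, in electronic energy at ωB97X-D/def2-SVP//B3LYP-D3(BJ)/def2-SVP in the gas phase.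

Now the barrier once more, with each single point set against the level that located the saddle point, in the same order. From B3LYP-D3(BJ)/def2-SVP to B3LYP/6-31G(d)//B3LYP-D3(BJ)/def2-SVP the barrier, counted from the separated molecules, rises by 15.3 kcal/mol; both barriers are in electronic energy in the gas phase. Next, from B3LYP-D3(BJ)/def2-SVP to M06-2X/6-31G(d)//B3LYP-D3(BJ)/def2-SVP the barrier, counted from the separated molecules, rises by 2.0 kcal/mol; both barriers are in electronic energy in the gas phase. For the following single point, from B3LYP-D3(BJ)/def2-SVP to PBE0-D3(BJ)/def2-SVP//B3LYP-D3(BJ)/def2-SVP the barrier, counted from the separated molecules, falls by 2.7 kcal/mol; both barriers are in electronic energy in the gas phase. Then, from B3LYP-D3(BJ)/def2-SVP to ωB97X-D/6-311+G(d,p)//B3LYP-D3(BJ)/def2-SVP the barrier, counted from the separated molecules, rises by 7.7 kcal/mol; both barriers are in electronic energy in the gas phase. Finally, from B3LYP-D3(BJ)/def2-SVP to ωB97X-D/def2-SVP//B3LYP-D3(BJ)/def2-SVP the barrier, counted from the separated molecules, rises by 4.2 kcal/mol; both barriers are in electronic energy in the gas phase.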